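I start with what is drawn. The reactant is `OCC[C:5](=[O:6])[CH2:4][OH:8]`. C5 is a ketone carbon, doubly bonded to O6. On one side C5 carries a two-carbon chain that ends in a hydroxyl group. On the other side it is bonded to C4. C4 is a methylene carbon that holds H4 and the hydroxyl oxygen O8, and O8 holds H8. The product is `OCC[C@H:5]([OH:6])[CH:4]=[O:8]`. Now C4 is an aldehyde carbon and C5 is a carbinol carbon with four different neighbours. The carbonyl group has moved over by one carbon.

I list the bonds. O8-H8 breaks. O6-H8 forms. That is a proton passing between the two oxygens. C4-H4 breaks. C5-H4 forms. That is a hydrogen passing between the two neighbouring carbons. C4-O8 rises to a double bond. C5-O6 drops to a single bond. The distant hydroxyl group keeps all its bonds. The reacting atoms form a ring of six at the transition state.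

My questions are these. Do the two hydrogens travel at once, or one after the other? Where on the path does the transition state lie? How high is the barrier?

I need conventions before I walk the path. For the energies, unless something else is named, an energy here is an electronic energy at B3LYP-D3(BJ)/def2-SVP in the gas phase, and a barrier is counted from the minimum at the reactant end of the path. For the bonding measures, charges are IAO charges and bond orders are Wiberg bond orders in the IAO basis.

I go to a point on the climb. There I look at H8 between O8 and O6, and at H4 between C4 and C5. The calculation gives the following state of the molecule: 26% into the stretch of the path in which the bonds change, the electronic energy at B3LYP-D3(BJ)/def2-SVP in the gas phase stands at 32.9 kcal/mol above the minimum at the reactant end of the path; C5-H4 is 1.75 Å long (bond order 0.11), O6-H8 is 1.30 Å long (0.35), C4-H4 is 1.19 Å long (0.74), O8-H8 is 1.25 Å long (0.52).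

Next I want the top of the path. I ask where it is, and the calculation says that the transition state lies at 46% of the stretch of the path in which the bonds change. Then I take a point right beside it and look at the same four distances again, with an eye on which oxygen now holds H8 and where H4 stands between its two carbons. According to the calculation, 48% into the stretch of the path in which the bonds change, the electronic energy at B3LYP-D3(BJ)/def2-SVP in the gas phase stands at 43.7 kcal/mol above the minimum at the reactant end of the path; C5-H4 is 1.53 Å long (bond order 0.34), O6-H8 is 1.05 Å long (0.64), C4-H4 is 1.33 Å long (0.47), O8-H8 is 1.57 Å long (0.22).

Now the question of order. I take the proton pair by itself: along the path O8-H8 and O6-H8 change together. I then set the oxygen side against the carbon side, and the calculation finds that along the path O8-H8 changes before C4-H4. The new bond on oxygen is set against the new bond on carbon as well: along the path O6-H8 changes before C5-H4.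

Does this leave a resting point in between? In the calculation, the path runs in one stage.

Only the height remains. For the path itself the calculation gives a barrier of 43.8 kcal/mol in electronic energy above the minimum at the reactant end of the path at B3LYP-D3(BJ)/def2-SVP in the gas phase. A second calculation on the same geometries gives a barrier of 45.7 kcal/mol in electronic energy above the minimum at the reactant end of the path at ωB97M-V/def2-TZVP//B3LYP-D3(BJ)/def2-SVP in the gas phase.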